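Start with the groups on the carbons that matter. In `CO[CH:4]=[C:9]=O`, C4 carries a methoxy group and one hydrogen, and it is double-bonded to C9, the carbonyl carbon of this ketene. In `CC[C:2](C)=[C:1]=O`, C2 carries a methyl group and an ethyl group, with no hydrogen, and it is double-bonded to C1, the carbonyl carbon of the second ketene. Each partner is a chain of three atoms, carbon, carbon, oxygen, joined by two double bonds, and every substituent stands on the outer carbon. C9 and C1 carry nothing beyond their oxygen and their neighbouring carbon.

The reaction as drawn is `CO[CH:4]=[C:9]=O.CC[C:2](C)=[C:1]=O>>CC[C@@:2]1(C)[C:9](=O)[C@H:4](OC)[C:1]1=O`. Set the two sides against each other and the connections are plain. The outer carbon of each ketene ends up bonded to the carbonyl carbon of the other. C4-C1 forms and C9-C2 forms, and these are the two new bonds. C4-C9 drops to a single bond, and C2-C1 drops to a single bond. Each carbon keeps its oxygen, and the carbon-oxygen double bonds stand in the product as they stand in the ketenes. Every atom of both partners is still there on the right-hand side, so this is a plain addition with no by-product to remove.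

The product as drawn is a four-membered ring of carbon atoms with two ketone groups across from each other. The other two corners of that ring also face each other: C2 holds the methyl and ethyl groups, and C4 holds the methoxy group and the hydrogen. Each of these corners sits between the two ketone carbons, and the product is drawn with a defined configuration at C2 and at C4.

Each number in a solvent rests on single points at the gas-phase geometries, in electronic energy at B3LYP-D3(BJ)/def2-SVP, and is set against the gas phase; the barrier is counted from the complex of the two partners; up to 0.5 kcal/mol counts as about the same. The calculation gives this step a barrier of 20.9 kcal/mol in the gas phase. Acetonitrile lowers the barrier by 4.9 kcal/mol in the conductor-like model and lowers it by 5.0 kcal/mol in SMD. Toluene lowers the barrier by 2.7 kcal/mol in the conductor-like model and lowers it by 2.5 kcal/mol in SMD. Acetonitrile leaves the barrier 2.2 kcal/mol below where toluene leaves it, both in the conductor-like model. By charge is meant the IAO charge. The labelled atoms are C1 and C9, the carbonyl carbons, and C2 and C4, the carbons bearing the alkyl groups and the methoxy group; at them C4-C1 and C9-C2 form, while C4-C9 and C2-C1 drop to single bonds. Signs aside, the labelled atoms bear 0.20 e less charge at the transition state than at the reactant end of the path. Take 100 steps computed alike whose labelled atoms bear over 0.10 e less charge, signs aside, at the transition state: acetonitrile in the conductor-like model lowers the barrier in 31 of them, leaves it about the same in 36 and raises it in 33; this step is among the 31 with the lower barrier; in SMD acetonitrile lowers this step's barrier.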